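Both reactions start from the same partner, `CC(C)/[CH:5]=[S+:7]/[O-:8]`, in which C5 carries an isopropyl group and is joined to S7, with a formal positive charge on S7 and a formal negative charge on O8. The alkyne is `C#CCCC(=O)OC` in one member and `C#CCc1ccoc1` in the other, and the reactions as drawn are `CC(C)/[CH:5]=[S+:7]/[O-:8].COC(=O)CC[C:3]#[CH:9]>>COC(=O)CC[C:3]1=[CH:9][O:8][S:7][C@@H:5]1C(C)C` and `CC(C)/[CH:5]=[S+:7]/[O-:8].c1cc(C[C:3]#[CH:9])co1>>CC(C)[C@@H:5]1[S:7][O:8][CH:9]=[C:3]1Cc1ccoc1`. C5 bonds to the internal alkyne carbon C3, O8 bonds to the terminal carbon C9, and a ring of five atoms closes: C3, C5, S7, O8 and C9. In the product C5-S7 drops to a single bond, and C3-C9, a triple bond as drawn, is a double bond.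

C3 bears a methylene in both members. That methylene carries the varied group: (methoxycarbonyl)methyl in one member, 3-furyl in the other. The change sits on no atom that gains a bond, but on an atom next to one.

The forecaster reasoned that neither group would be conjugated with the triple bond. The forecaster argued that inductive effects through saturated carbons would be weak and roughly equal in the two members. The forecaster judged that the orbital match at the bond-forming atoms would be the same in both. The forecaster concluded that the two barriers would come out about the same, with any gap within the noise of remote substitution.

What follows is electronic energy at ωB97M-V/def2-TZVP on geometries from B3LYP-D3(BJ)/def2-SVP in the gas phase wherever nothing else is named, with each barrier counted from the separated molecules. The blind forecast that the two barriers would come out about the same does not hold: the barrier in electronic energy above the separated molecules at ωB97M-V/def2-TZVP//B3LYP-D3(BJ)/def2-SVP in the gas phase for the (methoxycarbonyl)methyl member, 23.0 kcal/mol, is higher than that for the 3-furyl member, 21.8 kcal/mol. For the size of the difference, the blind forecast of 0.5 kcal/mol for the gap between the two barriers in electronic energy above the separated molecules at ωB97M-V/def2-TZVP//B3LYP-D3(BJ)/def2-SVP in the gas phase came out 0.7 kcal/mol too small. In the calculation, the barrier in electronic energy above the separated molecules at ωB97M-V/def2-TZVP//B3LYP-D3(BJ)/def2-SVP in the gas phase of the 3-furyl member lies 1.2 kcal/mol below that of the (methoxycarbonyl)methyl member.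

The two forming bonds are the next question. C5-C3 stands at the carbon that bears the chain, and O8-C9 at the terminal carbon. By bond order is meant the Wiberg bond order in the IAO basis, by charge the IAO charge, at B3LYP-D3(BJ)/def2-SVP. At the transition state of the (methoxycarbonyl)methyl member, C5-C3 and O8-C9 are about equally far along. At the transition state of the 3-furyl member, C5-C3 and O8-C9 are about equally far along. On the position along the path, the transition state is early in both members. The two members are about the same in the mean share of their change in bond order that the two forming bonds have made, the charge on C5, the charge on O8, the charge on C3, the charge on C9 and the synchronicity, all at the transition state.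

For the end of the step, the reaction energy in electronic energy between the separate, relaxed molecules of the two sides at ωB97M-V/def2-TZVP//B3LYP-D3(BJ)/def2-SVP in the gas phase for the 3-furyl member, -54.1 kcal/mol, is lower than that for the (methoxycarbonyl)methyl member, -52.6 kcal/mol. For comparison, the barrier in electronic energy above the separated molecules at B3LYP-D3(BJ)/def2-SVP in the gas phase for the (methoxycarbonyl)methyl member, 12.2 kcal/mol, is higher than that for the 3-furyl member, 10.7 kcal/mol.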